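Study note on one step: `O=[C:4]([C@@H](/N=C/c1c2c(cccc2)[nH]c1)CC(C)C)[O-:3].[CH3:6][Br:1]>>c12ccccc1[nH]cc2/C=N/[C@H]([C:4](=O)[O:3][CH3:6])CC(C)C.[Br-:1]`.

The forecaster pictured O3 attacking C6 opposite Br1, with bromide leaving and the three hydrogens on C6 moving through a plane. The drawing shows an SN2 attack on an alkyl halide by a carboxylate.

On the left, the substrate is an anion with its negative charge on O3, and O3 is bonded to C4. The isobutyl group and the imine nitrogen stand on the carbon next to C4. The bromomethane has C6 bonded to Br1. On the right, O3 is bonded to C6 in a neutral methyl ester, and bromide is the other product. O3-C6 forms and C6-Br1 breaks.

The forecaster assumed a well in which the two partners sit together, and it reasoned that the barrier would be counted from there. It reasoned that C6 should be open to attack and that bromide should be a good leaving group. It expected a fairly weak nucleophile in the carboxylate because its charge would have to localize partly on O3. The forecaster judged the imine and the isobutyl group too remote to have more than small effects. It reasoned that the indole ring might stabilize the charge slightly. It also reasoned that internal contact of the flexible anion with its charged group might cost a little at the saddle point, since charge would shift toward bromine. It expected the step to be clearly exothermic. The forecaster concluded that the transition state should be somewhat early. It expected soft motions to be lost in a tighter transition state, and that loss should add a little to the free energy. From all this it guessed a barrier and a length for each of the two changing bonds.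

Now to the calculation. OrbMol v2 (a neural network potential) yielded both geometries and energies. Gas-phase free energy (low modes after Grimme, 298 K, 1 atm) is meant, counted from the complex of both partners, except where stated.

This step has a barrier of 13.3 kcal/mol. The blind guess of 14.0 kcal/mol for the barrier lay 0.7 kcal/mol too high. A single starting conformer lies behind the barrier.

Then the transition state itself. Geometry around the methyl carbon comes next, with O3-C6-Br1 at 176° in the transition structure. For what follows, bond orders (Wiberg) and charges were computed with GFN2-xTB. Bond by bond, the reacting atoms have an O3-C6 bond order of 0.32 at the transition state, a C6-Br1 bond order of 0.58 and a C4-O3 bond order of 1.41. On the charges, the substrate has given up charge at the transition state, and the bromomethane has taken up charge at the transition state.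

Two lengths remain. The forming bond shows O3-C6 of length 2.02 Å at the saddle point, with O3-C6 at 1.45 Å in the path's last minimum. The blind guess of 2.04 Å for O3-C6 at the transition state ended up 0.02 Å too long.

The breaking bond has C6-Br1 of length 1.97 Å at the reactant end, with C6-Br1 of length 2.38 Å at the transition state. The guess of 2.31 Å for C6-Br1 lay 0.07 Å too short. The potential stands in for ωB97M-V in def2-TZVPD.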